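Start with the ring in which the bonds change, and take nothing on trust: which atoms make it up? The drawn reaction names them: `[CH2:4]=[N+:1]=[N-:3].CCOC(=O)C[C:2]#[CH:7]>>CCOC(=O)C[C:2]1=[CH:7][CH2:4][N:1]=[N:3]1`. On the left, `[CH2:4]=[N+:1]=[N-:3]` holds the chain C4, N1, N3, with a positive formal charge on N1 and a negative one on N3. C4 is its methylene end. The alkyne `[CH:7]#[C:2]CC(=O)OCC` holds the triple bond C7-C2: C7 carries one hydrogen, and C2 is joined to the methylene group of the ester chain. Now walk round the ring on the right, and check each link: C2 to C7, C7 to C4, C4 to N1, N1 to N3, N3 back to C2. That makes five atoms. Two bonds form, C4-C7 and N3-C2. C4-N1 drops to a single bond. C7-C2 is a triple bond on the left and is drawn double on the right. The ester group is drawn alike on both sides.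

The step drawn here, read from left to right, is a 1,3-dipolar cycloaddition of a diazo compound to an alkyne. Along the path the bonds change in one stage.

The drawing holds bonds, and distances and energies stand nowhere in it. Those have to come from the calculation, and its terms have to be plain. Unless something else is named, barriers are counted from the complex of the two partners and given in electronic energy, in the gas phase, at B3LYP-D3(BJ)/def2-SVP. The bond orders are of Wiberg's kind, in the IAO basis and the charges are IAO charges.

C4 has to reach C7, and N3 has to reach C2. Where do those four atoms stand near the start of the stretch? Once 2% of the stretch of the path in which the bonds change lies behind, the electronic energy at B3LYP-D3(BJ)/def2-SVP in the gas phase has come to 12.6 kcal/mol above the complex of the two partners; C4-C7 measures 2.61 Å (bond order 0.07), N3-C2 measures 2.64 Å (0.05).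

Where, then, does the transition state lie? The transition state comes at 30% of the stretch of the path in which the bonds change. How high does it stand? The saddle point carries a 19.7 kcal/mol barrier at B3LYP-D3(BJ)/def2-SVP in the gas phase, in electronic energy, above the complex of the two partners. Beside it stands a 21.0 kcal/mol barrier at ωB97M-V/def2-TZVP//B3LYP-D3(BJ)/def2-SVP in the gas phase, in electronic energy, above the complex of the two partners. How far have the two forming bonds come at that saddle point? The two forming bonds have made 26% of their change in bond order at the transition state, on average: by that measure (under 40% early, over 60% late) it is early; where it lies on the way, in per cent of the stretch, is another measure.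

What do C4-C7 and N3-C2 look like on the far side of the saddle point, at the midpoint of the stretch? Once 50% of the stretch of the path in which the bonds change lies behind, the electronic energy at B3LYP-D3(BJ)/def2-SVP in the gas phase has come to 11.4 kcal/mol above the complex of the two partners; C4-C7 measures 1.96 Å (bond order 0.66), N3-C2 measures 2.19 Å (0.48). At 50% of that stretch the path is not yet at its end: the energy there lies 60.9 kcal/mol above the minimum at the product end of the path. The calculation gives a reaction energy of -49.5 kcal/mol at B3LYP-D3(BJ)/def2-SVP in the gas phase, in electronic energy, between the minima at the two ends of the path.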